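How high is the barrier for the ring motion in this molecule? The drawing gives the starting point: `CC([CH2:1][C@@H:4]1[NH:5][C@@H:3]([C@@H:10]([O:6]c2cc(c(cc2F)S(=O)(=O)Nc2sncn2)F)[O:7][CH2:11]1)[c:8]1cc(cc([cH:2]1)Cl)Cl)C`. The step is a morpholine ring passing out of its chair. The ring runs C4-C11-O7-C10-C3-N5 and closes through the bond N5-C4, with oxygen and nitrogen as its heteroatoms. The origin of energies and coordinates is OrbMol v2 (a neural network potential). C4 bears an isobutyl chain through C1, C3 bears a dichlorophenyl ring through C8, and C10 bears, through O6, a difluorophenyl ring carrying a sulfonamide joined to a thiadiazole; N5 bears H5. Which way does each group point at the start? What shape does the ring reach? How does its pucker run across the three points? Does the aromatic group on C3 stay still during the motion? The chair is the one in which C1 on C4 is equatorial, O6 on C10 is equatorial, C8 on C3 is equatorial and H5 on N5 is axial. The ring begins as a chair and ends as a twist-boat. The potential approximates ωB97M-V/def2-TZVPD. The total pucker of the ring reads 0.50 Å in the transition structure, against 0.53 Å in the chair and 0.74 Å in the twist-boat. The group joined through C3-C8 turns as well. Barriers start from the starting minimum, as gas-phase electronic energy. The step requires a climb of 4.6 kcal/mol to the saddle point. A single initial conformer lies behind the barrier. The end lies at 0.6 kcal/mol against the start, which counts as level. The step stops before the inverted chair, which was left out.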